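The problem as it is set: `C=[C:3]=[C:6](C)[CH2:9]C.O[N:1]=[O:7]>>C=[C:3]1[C:6](C)([N:1](O)[OH:7])[CH:9]1C` joins the allene `C=C=C(C)CC` and nitrous acid `O=NO` into the single product `C=C1C(C)C1(C)N(O)O`. How high is the barrier, and where between the two sides does the transition state stand? The convention for the answer comes next. The RGD1 data set reports no path followed from this saddle point at a DFT level; it assigned the saddle point to this reaction with a trained classifier. The saddle point and the energies are the set's: electronic energies at B3LYP-D3/TZVP in the gas phase, each side as the set optimised it, each molecule on its own. Ours, at B3LYP-D3(BJ)/def2-SVP on the set's geometries, are the bond orders (Wiberg, IAO basis) and the IAO charges.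

What has to be known to begin with is which bonds change. Read off the drawn structures: C3-C9 forms and closes a three-membered ring, N1-C6 forms, O7-H9 forms, and C9-H9 breaks. N1-O7 drops to a single bond, and C3-C6 drops to a single bond as well. At the transition state the reacting atoms form a ring of six atoms.

What would one say without a computer? The forecaster reasoned that a hydrogen transfer joined to a small-ring closure should cost a great deal. It thought the methyl groups would give small help only, and it judged nitrous acid to be a weak partner with O7 a moderate acceptor of hydrogen. The forecaster concluded that the barrier should lie above that of ordinary ene reactions. It also expected a late hydrogen transfer, since it thought the partner weak. C9-H9 should therefore be considerably stretched, and O7-H9 was expected to be fairly short already.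

How high is the climb? The calculation finds a barrier above the separate reactants that comes to 68.3 kcal/mol. On that height, the blind forecast of 46.0 kcal/mol for the barrier came out 22.3 kcal/mol too low. What does the product side return? The computed balance is a reaction energy that comes to 11.7 kcal/mol. The way back has a reverse barrier of 56.5 kcal/mol above the product.

Where is the hydrogen at the saddle point? The optimised structure has C9-H9 measuring 1.32 Å at the transition state and O7-H9 measuring 1.32 Å. The forecast of 1.42 Å for C9-H9 came out 0.10 Å too long, which counts as a hit. For the bond to oxygen, the forecast of 1.18 Å for O7-H9 came out 0.14 Å too short, which counts as a hit. How far have the bonds come? C9-H9 has made 48% of its change in bond order, and O7-H9 has made 46% of its change in bond order. The heavy-atom bonds are the next thing to ask about: N1-C6 has made 85% of its change in bond order, and C3-C9 has made 43% of its change in bond order. On average the four forming and breaking bonds stand at 55% of their change in bond order.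

In short: a barrier of 68.3 kcal/mol above the separate reactants at B3LYP-D3/TZVP; a central transition state.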